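Start at the reactant end of the path, with the two molecules on the left of this scheme and all their bonds as drawn: `[CH2:3]=[S+:4][O-:2].C[C:6](C)=[CH:5]C(F)(F)F>>C[C:6]1(C)[O:2][S:4][CH2:3][C@@H:5]1C(F)(F)F`.

The step drawn here, read from left to right, is a 1,3-dipolar cycloaddition of a sulfine (a thiocarbonyl oxide) to an alkene.

Read the left side the way you would read any scheme before setting up a reaction. The first molecule, `[CH2:3]=[S+:4][O-:2]`, is a chain of three heavy atoms: the methylene carbon C3 is double-bonded to S4, and S4 is singly bonded to O2. S4 carries the formal plus charge and O2 the formal minus charge. The second molecule, `C[C:6](C)=[CH:5]C(F)(F)F`, is the alkene, and its double bond runs between C5 and C6. C5 carries one hydrogen and the trifluoromethyl group; C6 carries two methyl groups.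

Now the right side, `C[C:6]1(C)[O:2][S:4][CH2:3][C@@H:5]1C(F)(F)F`. The drawn ring has five members and no formal charges: it runs from C3 to S4, on to O2, on to C6, on to C5 and back to C3. The trifluoromethyl group stays on C5, and the two methyl groups stay on C6.

Setting the two sides against each other, two bonds form. C3-C5 joins the methylene carbon to the carbon with the trifluoromethyl group. O2-C6 joins the oxygen to the carbon with the two methyl groups. C3-S4 drops to a single bond, and C5-C6 drops to a single bond.

Anyone planning this reaction wants to know where the transition state stands on the path and what the climb costs. Barriers are counted from the complex of the two partners; unless something else is named they are given in electronic energy, in the gas phase, at B3LYP-D3(BJ)/def2-SVP. Bond orders are Wiberg bond orders in the IAO basis.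

Look at the pair C3 and C5, and at the pair O2 and C6.

3% into the stretch of the path in which the bonds change, the electronic energy at B3LYP-D3(BJ)/def2-SVP in the gas phase stands at 7.8 kcal/mol above the complex of the two partners; C3-C5 is 2.75 Å long (bond order 0.06), O2-C6 is 2.59 Å long (0.05).

Where does the transition state lie?

The transition state lies at 42% of the stretch of the path in which the bonds change. Judged by how far the bond changes have come, the transition state is early. The path has a single stage. In the calculation this transition state is exo, and its reacting atoms form a ring of five.

How high is the climb to it?

The calculation gives a barrier in electronic energy above the complex of the two partners at B3LYP-D3(BJ)/def2-SVP in the gas phase that comes to 15.7 kcal/mol. Beside it stands a barrier in electronic energy above the complex of the two partners at ωB97M-V/def2-TZVP//B3LYP-D3(BJ)/def2-SVP in the gas phase that comes to 22.9 kcal/mol.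

Turn back to C3 with C5 and O2 with C6, now at the transition state.

42% into the stretch of the path in which the bonds change, the electronic energy at B3LYP-D3(BJ)/def2-SVP in the gas phase stands at 15.7 kcal/mol above the complex of the two partners; C3-C5 is 2.24 Å long (bond order 0.37), O2-C6 is 2.26 Å long (0.26).

The point at 42% of that stretch is not the path's end: its energy stands 52.8 kcal/mol above the minimum at the product end of the path.

The step has a -37.1 kcal/mol reaction energy in electronic energy between the minima at the two ends of the path at B3LYP-D3(BJ)/def2-SVP in the gas phase. Oxidised sulfur needs a larger basis than def2-SVP. B3LYP-D3(BJ)/def2-SVP puts this step's reaction energy too low: on the same geometries ωB97M-V/def2-TZVP gives -32.5 kcal/mol.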